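`O=[C:3]1[CH:7]=[C:9](c2c(F)c(F)c(F)c(F)c2F)[CH2:4]1`

Look at the ring in front of you before anything else. It has four atoms. C3 carries the carbonyl oxygen, and its two ring neighbours are C7 and C4. C7 bears one hydrogen and is double-bonded to C9. C9 carries the pentafluorophenyl group. C4 is a methylene group bonded to both C9 and C3. Here is the step as drawn: `O=[C:3]1[CH:7]=[C:9](c2c(F)c(F)c(F)c(F)c2F)[CH2:4]1>>O=[C:3]=[CH:7][C:9](c1c(F)c(F)c(F)c(F)c1F)=[CH2:4]`. The step drawn here, read from left to right, is an electrocyclic ring opening of a cyclobutenone to a vinylketene.

What changes on the way across? C3-C4 breaks. C3-C7 rises to a double bond, C9-C4 rises to a double bond, and C7-C9 drops to a single bond. The pentafluorophenyl group stays on C9 throughout.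

Now the question for today: how high is the barrier? And when you say "the barrier", which number do you mean? One saddle point can carry several numbers, all of them correct. What separates them is the kind of energy and the place you count from. Let us fix a home base. Barriers are counted from the reactant at its lowest located minimum; unless something else is named they are given in electronic energy, in the gas phase, at ωB97M-V/def2-TZVP//B3LYP-D3(BJ)/def2-SVP. For this ring the calculation gives a 30.0 kcal/mol barrier at ωB97M-V/def2-TZVP//B3LYP-D3(BJ)/def2-SVP in the gas phase, in electronic energy, above the reactant at its lowest located minimum.

What happens when you leave the bare electronic energy? With zero-point energy included you have a 28.3 kcal/mol barrier at ωB97M-V/def2-TZVP//B3LYP-D3(BJ)/def2-SVP in the gas phase, in electronic energy with zero-point energy, above the reactant at its lowest located minimum. Enthalpy is the next stop. The enthalpy of activation is the enthalpy of the saddle point minus the enthalpy of the reactant. Here that is a 28.3 kcal/mol barrier at ωB97M-V/def2-TZVP//B3LYP-D3(BJ)/def2-SVP in the gas phase, in enthalpy, above the reactant at its lowest located minimum.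

And free energy? The calculation puts the step at a 28.2 kcal/mol barrier at ωB97M-V/def2-TZVP//B3LYP-D3(BJ)/def2-SVP in the gas phase, in free energy (harmonic, 1 atm), above the reactant at its lowest located minimum. Taken as a shift, going from electronic energy to free energy (harmonic, 1 atm) at B3LYP-D3(BJ)/def2-SVP in the gas phase lowers the barrier, counted from the reactant at its lowest located minimum, by 1.8 kcal/mol. What about the low modes? Treated after Grimme, they give a 28.3 kcal/mol barrier at ωB97M-V/def2-TZVP//B3LYP-D3(BJ)/def2-SVP in the gas phase, in free energy (low modes after Grimme, 1 atm), above the reactant at its lowest located minimum. One switch remains, the standard state. The harmonic treatment now gives a 28.2 kcal/mol barrier at ωB97M-V/def2-TZVP//B3LYP-D3(BJ)/def2-SVP in the gas phase, in free energy (harmonic, 1 M), above the reactant at its lowest located minimum. The Grimme treatment gives a 28.3 kcal/mol barrier at ωB97M-V/def2-TZVP//B3LYP-D3(BJ)/def2-SVP in the gas phase, in free energy (low modes after Grimme, 1 M), above the reactant at its lowest located minimum.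

From where, finally, do you count? Everything up to here began at the reactant at its lowest located minimum. Go back to electronic energy, begin at the minimum at the reactant end of the path, a starting point of its own, and you have a 30.0 kcal/mol barrier at ωB97M-V/def2-TZVP//B3LYP-D3(BJ)/def2-SVP in the gas phase, in electronic energy, above the minimum at the reactant end of the path.

Where does the step lead? The step has a 2.6 kcal/mol reaction energy at B3LYP-D3(BJ)/def2-SVP in the gas phase, in electronic energy, between the minima at the two ends of the path. It shows a 2.8 kcal/mol reaction energy at ωB97M-V/def2-TZVP//B3LYP-D3(BJ)/def2-SVP in the gas phase, in electronic energy, between the minima at the two ends of the path.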